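`N#CCC[C:7](CCC#N)=[O+:2][O-:5]`

We start with the bonds at stake, C7-O5 and C7-O2, and we write them against the step as drawn: `N#CCC[C:7](CCC#N)=[O+:2][O-:5]>>N#CCC[C:7]1(CCC#N)[O:2][O:5]1`. C7-O5 forms. C7-O2 drops to a single bond. On the left side O2 carries a formal positive charge and O5 a formal negative one; on the right side both charges are gone, and C7, O2 and O5 make up a three-membered ring. The two chains on C7 each end in a cyano group and stay as drawn. The step drawn here, read from left to right, is a closure of a carbonyl oxide to a dioxirane.

The saddle point and the minima on both sides are optimised at B3LYP-D3(BJ)/def2-SVP, and each other level is a single point on those geometries. How high does the barrier stand at each level? What reaction energy goes with each? By how much does each level differ from the geometry's own? A word on our convention: what follows is electronic energy at B3LYP-D3(BJ)/def2-SVP in the gas phase wherever nothing else is named, with each barrier counted from the reactant at its lowest located minimum.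

The ring closure faces a 24.9 kcal/mol barrier in electronic energy above the reactant at its lowest located minimum at B3LYP-D3(BJ)/def2-SVP in the gas phase. Among the other levels, the calculation adds a 23.6 kcal/mol barrier in electronic energy above the reactant at its lowest located minimum at B3LYP/6-31G(d)//B3LYP-D3(BJ)/def2-SVP in the gas phase. Moving along the board, we write down a 26.1 kcal/mol barrier in electronic energy above the reactant at its lowest located minimum at PBE0-D3(BJ)/def2-SVP//B3LYP-D3(BJ)/def2-SVP in the gas phase. We also have a 25.1 kcal/mol barrier in electronic energy above the reactant at its lowest located minimum at M06-2X/6-311+G(d,p)//B3LYP-D3(BJ)/def2-SVP in the gas phase. Two entries remain, a 24.5 kcal/mol barrier in electronic energy above the reactant at its lowest located minimum at ωB97X-D/6-311+G(d,p)//B3LYP-D3(BJ)/def2-SVP in the gas phase and a 24.4 kcal/mol barrier in electronic energy above the reactant at its lowest located minimum at ωB97X-D/def2-TZVP//B3LYP-D3(BJ)/def2-SVP in the gas phase.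

Now the other end of the path, the ring product set against the reactant. The closure comes with a reaction energy of -18.6 kcal/mol in electronic energy between the separate, relaxed molecules of the two sides at B3LYP-D3(BJ)/def2-SVP in the gas phase. In the order we used for the barriers, we write a reaction energy of -19.7 kcal/mol in electronic energy between the separate, relaxed molecules of the two sides at B3LYP/6-31G(d)//B3LYP-D3(BJ)/def2-SVP in the gas phase and a reaction energy of -21.9 kcal/mol in electronic energy between the separate, relaxed molecules of the two sides at PBE0-D3(BJ)/def2-SVP//B3LYP-D3(BJ)/def2-SVP in the gas phase. The column goes on with a reaction energy of -24.0 kcal/mol in electronic energy between the separate, relaxed molecules of the two sides at M06-2X/6-311+G(d,p)//B3LYP-D3(BJ)/def2-SVP in the gas phase. It ends with a reaction energy of -20.6 kcal/mol in electronic energy between the separate, relaxed molecules of the two sides at ωB97X-D/6-311+G(d,p)//B3LYP-D3(BJ)/def2-SVP in the gas phase and a reaction energy of -21.6 kcal/mol in electronic energy between the separate, relaxed molecules of the two sides at ωB97X-D/def2-TZVP//B3LYP-D3(BJ)/def2-SVP in the gas phase.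

We return to the barriers and hold each one against the geometry's own level, in the order we used on the board. For the first entry, in electronic energy in the gas phase, the change from B3LYP-D3(BJ)/def2-SVP to B3LYP/6-31G(d)//B3LYP-D3(BJ)/def2-SVP lowers the barrier, counted from the reactant at its lowest located minimum, by 1.3 kcal/mol. Moving on, in electronic energy in the gas phase, the change from B3LYP-D3(BJ)/def2-SVP to PBE0-D3(BJ)/def2-SVP//B3LYP-D3(BJ)/def2-SVP raises the barrier, counted from the reactant at its lowest located minimum, by 1.2 kcal/mol. For the entry after that, in electronic energy in the gas phase, the change from B3LYP-D3(BJ)/def2-SVP to M06-2X/6-311+G(d,p)//B3LYP-D3(BJ)/def2-SVP moves the barrier, counted from the reactant at its lowest located minimum, by 0.2 kcal/mol, which counts as about the same. The final two entries close the board: in electronic energy in the gas phase, the change from B3LYP-D3(BJ)/def2-SVP to ωB97X-D/6-311+G(d,p)//B3LYP-D3(BJ)/def2-SVP moves the barrier, counted from the reactant at its lowest located minimum, by 0.4 kcal/mol, which counts as about the same, and in electronic energy in the gas phase, the change from B3LYP-D3(BJ)/def2-SVP to ωB97X-D/def2-TZVP//B3LYP-D3(BJ)/def2-SVP moves the barrier, counted from the reactant at its lowest located minimum, by 0.5 kcal/mol, which counts as about the same.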